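`C[C:5]1(C)[CH:6]=[C:8](c2ccoc2)[CH:3]=[CH:1][S:7]1`

Two methyl groups sit on C5, the ring carbon bonded to S7, and a furan ring, joined through a carbon atom beta to its oxygen, sits on C8; C6, C3 and C1 each carry one hydrogen. The step as drawn is `C[C:5]1(C)[CH:6]=[C:8](c2ccoc2)[CH:3]=[CH:1][S:7]1>>C[C:5](C)=[CH:6]/[C:8](c1ccoc1)=[CH:3]\[CH:1]=[S:7]`. The step drawn here, read from left to right, is a six-electron ring opening of a 2H-thiopyran, in which the bond from sulfur to the saturated ring carbon breaks, to an open-chain thiocarbonyl compound with a cis middle double bond. The reactant, `C[C:5]1(C)[CH:6]=[C:8](c2ccoc2)[CH:3]=[CH:1][S:7]1`, is a six-membered ring that holds one sulfur atom and two carbon-carbon double bonds. The product, `C[C:5](C)=[CH:6]/[C:8](=[CH:3]\[CH:1]=[S:7])c1ccoc1`, is an isomer of it, with one molecule on each side of the arrow, and the furan ring is its one remaining ring. Its open chain links C5, C6, C8, C3, C1 and S7 in that order. No bond appears between atoms that are unbonded in the reactant, and S7-C5 is the one bond that breaks. S7-C1 rises to a double bond, which gives the thiocarbonyl group at the end of the chain. C5-C6 rises to a double bond, and C8-C3 rises to a double bond. C6-C8 drops to a single bond, and C3-C1 drops to a single bond. C5 changes from a saturated carbon to a doubly bonded one, with both methyl groups at the chain end remote from sulfur. The furan ring on C8 stands on the middle double bond of the product. S7, bonded to two carbons in the reactant, is bonded to C1 alone in the product.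
Throughout this class one molecule becomes another; a single level serves throughout, B3LYP-D3(BJ)/def2-SVP in the gas phase, for geometries and harmonic frequencies too; the two reaction energies told here are taken between the reactant and the product, each at its lowest located minimum, as the product side's energy less the reactant side's; 298.15 K, every species an ideal gas at 1 atm. The correction of this step is -2.4 kcal/mol: its reaction energy is 11.6 kcal/mol in electronic energy and 9.2 kcal/mol in free energy. Zero-point energy and thermal enthalpy give -0.1 kcal/mol of the correction, the entropy term -2.3 kcal/mol. Leaving the class aside and counting all 14,077 computed steps in which one molecule becomes another, none larger than 26 non-hydrogen atoms, the corrections have their median at 0.0 kcal/mol; -1.7 kcal/mol to +2.8 kcal/mol holds four in five; for a step whose class is not counted, that gives: the electronic reaction energy as it stands, margin 2.8 kcal/mol. For the 290 steps counted in this class alone the correction has a median of -2.8 kcal/mol and spans -3.5 kcal/mol to -2.0 kcal/mol in four cases of five; this step lies inside that range. With the class known, take 2.8 kcal/mol off a further step's electronic reaction energy to get the one in free energy, with a margin of 0.8 kcal/mol, that range's farthest reach from its median; the margins told here describe the correction's spread, not the reaction energy's accuracy. Here the rule by the count of molecules leaves 11.6 kcal/mol as it stands, and the calculation gives 9.2 kcal/mol: a gap of 2.4 kcal/mol, inside that rule's margin of 2.8 kcal/mol. By the class's rule the estimate is 11.6 kcal/mol less 2.8 kcal/mol, or 8.8 kcal/mol: a gap of 0.4 kcal/mol to the computed 9.2 kcal/mol, inside that rule's margin of 0.8 kcal/mol; here the class's rule comes nearer.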